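`COCC[N+:2]([B-:4](F)(F)[CH2:6][CH:3]=[CH2:7])=[CH2:1]`

The two reactions differ in one group: the saturated methylene carbon on N2, which takes no part in the bond changes, carries a methoxymethyl group in one member and a 2-furyl group in the other. The methoxymethyl member is drawn as `COCC[N+:2]([B-:4](F)(F)[CH2:6][CH:3]=[CH2:7])=[CH2:1]>>COCC[N:2]([B:4](F)F)[CH2:1][CH2:7][CH:3]=[CH2:6]`, and the 2-furyl member starts from `[CH2:7]=[CH:3][CH2:6][B-:4](F)(F)[N+:2](=[CH2:1])Cc1ccco1`. In each reactant, N2 is double-bonded to C1 and bonded to B4, which holds two fluorines and the three-carbon chain C6, C3, C7. In the step, C7-C1 forms and C6-B4 breaks. C3-C6 rises to a double bond, while C7-C3 and N2-C1 each drop to a single bond.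

The exchanged group sits on neither of the atoms that gain or lose a bond, nor on a neighbour of them: the methylene and N2 stand between it and C1, and between it and B4. Does a group at this distance reach the barrier at all? Does it reach the forming bond, the breaking bond, or the charges on the atoms involved?

For the energies, the level is ωB97M-V/def2-TZVP//B3LYP-D3(BJ)/def2-SVP in the gas phase, the energies are given in electronic energy and a barrier is counted from the reactant at its lowest located minimum, unless something else is named. From the 2-furyl member to the methoxymethyl member the barrier in electronic energy above the reactant at its lowest located minimum at ωB97M-V/def2-TZVP//B3LYP-D3(BJ)/def2-SVP in the gas phase goes up by 1.6 kcal/mol, from 14.4 kcal/mol to 16.0 kcal/mol.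

What do the two saddle points look like? In the methoxymethyl member the reacting atoms form a ring of six atoms, a boat, and in the 2-furyl member they form a boat ring of six atoms as well. For the bonds and atoms of these rings, bond orders are Wiberg bond orders in the IAO basis and charges are IAO charges, at B3LYP-D3(BJ)/def2-SVP. Where does each transition state stand on its path? Here, the transition state is central in both members.

C1 is bonded to N2, the atom nearest the exchanged group, and the question at that atom is how far C7-C1 has come. Then C6-B4, on the other side of N2: how far has it gone? And how is charge placed on C7, C6, B4 and C1, and how evenly do the bonds change? The two members are about the same in the mean share of their change in bond order that the two forming and breaking bonds have made, the charge on C7, the charge on C6, the charge on B4, the charge on C1 and the synchronicity, all at the transition state.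

Where does the step end? Each product has a neutral nitrogen N2 bonded to C1 and to B4, with C3-C6 as the double bond at the end of the chain. The reaction energy in electronic energy between the reactant and the product, each at its lowest located minimum at ωB97M-V/def2-TZVP//B3LYP-D3(BJ)/def2-SVP in the gas phase for the 2-furyl member, -25.7 kcal/mol, and that for the methoxymethyl member, -25.1 kcal/mol, are about the same.

The optimised structures come with barriers of their own, and the barrier in electronic energy above the reactant at its lowest located minimum at B3LYP-D3(BJ)/def2-SVP in the gas phase for the methoxymethyl member, 11.4 kcal/mol, is higher than that for the 2-furyl member, 10.2 kcal/mol.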